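Start with the groups that sit on or next to the reacting atoms in this reaction: `C[Si](C)(C)C[N:8]=[N+:5]=[N-:9].C[C:4]#[C:7]Br>>C[Si](C)(C)C[n:8]1[n:5][n:9][c:4](C)[c:7]1Br`. The step drawn here, read from left to right, is a 1,3-dipolar cycloaddition of an azide to an alkyne.

What does the azide carry? Its chain of three nitrogens runs N8, N5, N9. N8 is the end that bears a substituent: a methylene carbon, which in turn bears a silicon atom with three methyl groups, the whole being a trimethylsilylmethyl group. N5, in the middle, carries the formal positive charge. N9, at the other end, carries the formal negative charge and no substituent. And the alkyne? Its two reacting carbons are joined by the triple bond C7-C4. C7 bears a bromine atom and C4 bears a methyl group, so each alkyne carbon has one substituent, and the two substituents differ.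

Which atoms meet? As drawn, the substituted nitrogen N8 joins the bromine-bearing carbon: N8-C7 forms. The terminal nitrogen N9 joins the methyl-bearing carbon: N9-C4 forms. What of the bonds already present? N8-N5 and N5-N9, both drawn double in the azide, still link the same atoms in the product, and so does C7-C4. No atom leaves, and no bond breaks as drawn.

What is new in the product? A new ring closes through N8, N5, N9, C4 and C7. In it N8 bears the trimethylsilylmethyl group, C7 the bromine and C4 the methyl group, while N5 and N9 carry no substituent, and the formal charges of the azide are gone.

On geometries from B3LYP-D3(BJ)/def2-SVP throughout: electronic energies in the gas phase, with barriers from the separated molecules. This step's barrier reads 13.5 kcal/mol at B3LYP-D3(BJ)/def2-SVP and 17.2 kcal/mol at B3LYP-D3(BJ)/def2-TZVP, a move by +3.7 kcal/mol. That move has a median of +3.6 kcal/mol in its class (131 steps computed alike) and runs from +3.0 kcal/mol to +4.9 kcal/mol in eight of ten: this step lies inside that span. For a next step of this class computed alike: add the class's median to the barrier at B3LYP-D3(BJ)/def2-SVP and allow for 1.3 kcal/mol: in eight of ten or more of these steps the sum lay that near the barrier at B3LYP-D3(BJ)/def2-TZVP. For this step the sum is 17.1 kcal/mol and the barrier at B3LYP-D3(BJ)/def2-TZVP 17.2 kcal/mol: 0.1 kcal/mol apart, within the allowance; without the median added the miss is 3.7 kcal/mol; this step is itself among the 131 steps counted.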